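Begin with what the forecaster had in front of it: the two structures, the bonds that change, the level and the medium. It had no number from the calculation, neither an energy nor a length. Here is the reaction as it was shown: `C#[C:7][C:2](=[O:1])/[C:5](C)=[C:4](\C)O>>C#[C:7][C:4](C)(O)[C:5](C)=[C:2]=[O:1]`.

What can you read off it? In the reactant, C7, the inner carbon of the alkyne, is bonded to the carbonyl carbon C2. C2 is bonded to C5, and C5 is double-bonded to C4, which bears a methyl group and the hydroxyl group. In the product, C7 is bonded to C4. C4-C7 forms, C2-C7 breaks, C4-C5 drops to a single bond and C2-C5 rises to a double bond, so C5, C2 and O1 now make up a ketene.

Now follow the forecaster's reasoning. It pictured C7 bridging C2 and C4 at the transition state. The forecaster argued that the linear alkynyl group would interact with the developing allylic orbital, and it expected this to ease the shift. It reasoned that the bridged geometry would still have to be paid for, and it guessed a barrier on those grounds. The forecaster judged the step to be uphill, since the product would trade the conjugated carbonyl of the reactant for a ketene. It concluded that the transition state should be late. It expected C4-C7 to be the shorter of the two bonds at that point, and it guessed a length for each.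

So how high is the climb? You need a convention to count it: barriers are counted from the minimum at the reactant end of the path; unless something else is named they are given in electronic energy, in the gas phase, at ωB97M-V/def2-TZVP//B3LYP-D3(BJ)/def2-SVP. The calculation gives a barrier in electronic energy above the minimum at the reactant end of the path at ωB97M-V/def2-TZVP//B3LYP-D3(BJ)/def2-SVP in the gas phase that comes to 58.5 kcal/mol. The blind forecast of 39.0 kcal/mol for the barrier in electronic energy above the minimum at the reactant end of the path at ωB97M-V/def2-TZVP//B3LYP-D3(BJ)/def2-SVP in the gas phase came out 19.5 kcal/mol too low. Beside it stands a reaction energy of 8.9 kcal/mol in electronic energy between the minima at the two ends of the path at ωB97M-V/def2-TZVP//B3LYP-D3(BJ)/def2-SVP in the gas phase.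

What does the path look like? The path has a single stage, and its saddle point carries a single imaginary frequency of 487i cm-1. Follow that motion: C4-C7 makes up 71% of the stretching of the two forming and breaking bonds in the imaginary mode.

Take the forming bond: its end point is C4-C7 at 1.48 Å at the product end of the path, and the saddle point has C4-C7 at 1.86 Å at the transition state. The forecast of 1.95 Å for C4-C7 came out 0.09 Å too long, which counts as a hit.

Now the breaking bond: the path starts with C2-C7 at 1.46 Å at the reactant end of the path, and the optimised saddle point has C2-C7 at 1.65 Å at the transition state. The forecast of 2.05 Å for C2-C7 came out 0.40 Å too long. The guess that C4-C7 would be the shorter bond at the transition state does not hold: C2-C7 is the shorter.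

Next, the electrons. The charges are IAO charges and the bond orders are of Wiberg's kind, in the IAO basis, at B3LYP-D3(BJ)/def2-SVP. For the migrating carbon, the path starts with a charge of -0.06 e on C7 at the reactant end of the path, and the saddle point carries a charge of -0.12 e on C7 at the transition state.

How far have the two bonds come? The computed structure has a C4-C7 bond order of 0.50 and a C2-C7 bond order of 0.71. C4-C7 has made 49% of its change in bond order, and C2-C7 has made 31% of its change in bond order. At the transition state, C4-C7 is further along than C2-C7. The two forming and breaking bonds have made 40% of their change in bond order on average at the transition state. The blind forecast that the transition state would be late does not hold: this is a central transition state.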